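Which atoms react in this step, and what does each of them carry?

Begin with the groups on the reacting atoms in `FC(F)[C:7]#[N+:8][S-:4].CN(c1ccccc1)[C:2]#[N:1]>>CN(c1ccccc1)[c:2]1[s:4][n:8][c:7](C(F)F)[n:1]1`. As drawn, from left to right, this step is a 1,3-dipolar cycloaddition of a nitrile sulfide to a nitrile.

Take the left-hand molecule. A difluoromethyl group sits on C7, and a triple bond joins C7 to N8. N8 carries a formal positive charge and is bonded to S4, the end atom of the chain, which carries a formal negative charge. S4 holds no other atom. The chain of three atoms C7, N8, S4 therefore has a carbon at one end and a sulfur at the other.

Now the right-hand molecule. A triple bond joins C2 to N1, and N1 is an end atom with no other group on it. On its other side, C2 holds an amino nitrogen, and that nitrogen carries a methyl group and a phenyl group. Neither substituent stands on N1.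

The drawn product tells which end meets which. C7-N1 forms as a new bond, and it links the carbon with the difluoromethyl group to the end nitrogen of the right-hand molecule. S4-C2 forms as a new bond, and it links the sulfur to the carbon with the amino group. C7-N8 and N1-C2 are triple bonds on the left of the arrow and ring bonds on the right. The sulfur-nitrogen bond stands on both sides, no atom leaves, and no hydrogen changes its place.

New in the product is a five-membered ring of C2, S4, N8, C7 and N1, drawn with no formal charges.

Both barriers count from the separated molecules, at B3LYP-D3(BJ)/def2-SVP in the gas phase, with geometries and harmonic frequencies of that level; in this class two molecules meet at the saddle point. Added here is the change in zero-point energy, the energy that a molecule's vibrations keep even at absolute zero. 2.3 kcal/mol in electronic energy, 3.0 kcal/mol with zero-point energy: a correction of +0.7 kcal/mol. In the 30 reactions counted for this class the median correction is +0.9 kcal/mol, four in five from +0.6 kcal/mol to +1.3 kcal/mol. A margin of 0.4 kcal/mol around the electronic barrier plus 0.9 kcal/mol took in at least four in five of these reactions: keep it for a further reaction. For this reaction the sum is 3.2 kcal/mol, the computed barrier 3.0 kcal/mol: a gap of 0.2 kcal/mol, inside the margin.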